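`O=C1CC[N+:9](=[CH2:3])[N-:5]1.FC(F)(F)c1ccc([C:8]#[CH:7])cc1>>O=C1CC[N:9]2[CH2:3][C:8](c3ccc(C(F)(F)F)cc3)=[CH:7][N:5]12`

`O=C1CC[N+:9](=[CH2:3])[N-:5]1.CC(C)(C)[C:8]#[CH:7]>>CC(C)(C)[C:8]1=[CH:7][N:5]2C(=O)CC[N:9]2[CH2:3]1`

Read from left to right, both reactions drawn here are of one class: each is a 1,3-dipolar cycloaddition of an azomethine imine to an alkyne.

One thing differs between the two drawings: the group on C8 of the alkyne. The 4-(trifluoromethyl)phenyl member has a benzene ring there, with a trifluoromethyl group para to the alkyne. The tert-butyl member has a tert-butyl group, its quaternary carbon bonded straight to C8.

The azomethine imine is the same molecule in both: a five-membered ring with two adjacent nitrogens and one carbonyl group. N9 carries the positive formal charge and a double bond out of the ring to the methylene carbon C3. N5 carries the negative formal charge and sits between N9 and the carbonyl carbon. The reacting ends are C3 and N5, with N9 between them. The alkyne is terminal: C7 carries a hydrogen, C8 the varied group.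

Two bonds form in each reaction: C3-C8 and N5-C7. C3-N9 drops to a single bond, and the C8-C7 triple bond is drawn as a double bond in the product. No bond breaks outright as drawn. The varied group sits directly on a reacting atom: C8 takes the new bond to C3, and its neighbour C7 takes the new bond to N5.

Each product is a neutral bicycle of two five-membered rings sharing the nitrogen-nitrogen bond. The new ring runs N9, C3, C8, C7, N5, with the varied group on C8 and the hydrogen on C7.

The level and the medium stay the same throughout: B3LYP-D3(BJ)/def2-SVP, in the gas phase; the geometries come from B3LYP-D3(BJ)/def2-SVP for both kinds of energy, the harmonic frequencies from the same level; no lower barrier is named where the two lie within 1.0 kcal/mol; for either member a barrier is the height above the separated molecules; for the free energies every molecule counts as an ideal gas at 1 atm and 298.15 K; at the saddle point the two molecules move as one: of two molecules' translation and rotation only one molecule's is left, and the free energy counts that loss where the electronic energy does not.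

In electronic energy, the 4-(trifluoromethyl)phenyl member has a barrier of 6.0 kcal/mol and the tert-butyl member one of 7.2 kcal/mol: the two lie 1.2 kcal/mol apart, and the 4-(trifluoromethyl)phenyl member has the lower barrier.

The 4-(trifluoromethyl)phenyl member comes to a barrier of 19.5 kcal/mol in free energy, the tert-butyl member to one of 21.2 kcal/mol, a gap of 1.7 kcal/mol with the 4-(trifluoromethyl)phenyl member as the lower.

With the change of the kind of energy the 4-(trifluoromethyl)phenyl member's barrier moves by +13.5 kcal/mol and the tert-butyl member's by +14.0 kcal/mol; the tert-butyl member's barrier less the 4-(trifluoromethyl)phenyl member's makes a gap of +1.2 kcal/mol before the change and of +1.7 kcal/mol after, a move of 0.5 kcal/mol.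

Across 147 counted pairs of 168 reactions in this class, a gap moves by 0.6 kcal/mol in the median where a barrier moves by 13.7 kcal/mol (sizes alone), and by 1.0 kcal/mol or less in eight pairs of ten; 103 of the pairs have a gap that is called in electronic energy: in free energy the order is kept in 92 of these, turned round in none and too close to call in 11; the class's count takes in this pair too.

As for a further pair of this class, the gap in electronic energy stands for the gap in free energy, give or take 1.0 kcal/mol in eight cases of ten; the barriers themselves move at least twice as far: 13.7 kcal/mol in the median against 0.6 kcal/mol; how true the harmonic treatment is lies outside these numbers.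

With 0.5 kcal/mol, the move of this pair's gap lies within the allowance of 1.0 kcal/mol; the 4-(trifluoromethyl)phenyl member has the lower barrier in electronic energy and in free energy alike: the order holds.

How often such an estimate holds was counted on some computed cases of the class; for further cases it may hold less often.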